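As drawn in `OC[c:5]1[n:7][n:10][cH:9][n:1][n:4]1.C[C:2]#[CH:6]>>C[C:2]1=[CH:6][C@H:9]2[N:10]=[N:7][C@:5]1(CO)[N:4]=[N:1]2`, a hydroxymethyl group sits on C5 and a hydrogen on C9, the two ring carbons of the azine, while a methyl group sits on C2 and a hydrogen on C6, the two carbons of the alkyne triple bond. The step drawn here, read from left to right, is a Diels-Alder reaction of an azine with an alkyne. The azine is a six-membered ring of four nitrogen atoms and two carbon atoms, with C5 and C9 opposite each other and the nitrogen pairs N7, N10 and N4, N1 between them. The alkyne is propyne, a three-carbon chain with C6 at its terminus. The product is a single bicyclic molecule in which the bridgeheads C5 and C9 are joined by three two-atom bridges: N7-N10, N4-N1 and C2-C6. Two bonds are new on the product side, C5-C2 and C9-C6. No link between two atoms is gone. C2-C6 drops to a double bond. C5-N7, C5-N4, N10-C9 and N1-C9 each drop to a single bond, and N7-N10 and N4-N1 each rise to a double bond. In the product, C5 is bonded to C2, N7, N4 and the hydroxymethyl carbon, and C9 is bonded to C6, N10, N1 and hydrogen. One set of geometries, optimised at B3LYP-D3(BJ)/def2-SVP, serves both levels; a reaction energy is the difference between the separate, relaxed molecules of the two sides; electronic energies in the gas phase are used throughout. From M06-2X/def2-TZVP to ωB97M-V/def2-TZVP this step's reaction energy goes from -37.9 kcal/mol to -40.6 kcal/mol; that is a shift of -2.7 kcal/mol. Within the class, over 182 counted steps, the median shift is -3.1 kcal/mol, with eight of ten between -4.0 kcal/mol and -2.2 kcal/mol; this step, one of those counted, lies inside that span. As to a further step of the class, take 3.1 kcal/mol off its reaction energy at M06-2X/def2-TZVP to estimate the one at ωB97M-V/def2-TZVP, with a margin of 0.9 kcal/mol, that span's farthest reach from its median; it is the shift's spread that the margin measures: how near either level comes to the true value is another matter. Applied to this step, the rule turns -37.9 kcal/mol into -41.0 kcal/mol (less 3.1 kcal/mol), where ωB97M-V/def2-TZVP gives -40.6 kcal/mol; the difference, 0.4 kcal/mol, is inside the margin; without the median shift the two values lie 2.7 kcal/mol apart.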